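We start with what the forecaster has on its board and what it lacks. It has the two structures, the bonds that change, the level, the medium and the questions put to it. It has no number from the calculation: no energy, no length, no charge. We draw the same thing on our own board: `C[N:9]=[N+:5]=[N-:3].CC(C)(C)C[C:8]#[CH:7]>>CC(C)(C)C[c:8]1[n:3][n:5][n:9](C)[cH:7]1`.

As drawn, from left to right, this step is a 1,3-dipolar cycloaddition of an azide to an alkyne.

Partner A is `C[N:9]=[N+:5]=[N-:3]`, which bears N3, N5 and N9, and partner B is `[CH:7]#[C:8]CC(C)(C)C`, which bears C7 and C8.

Let us read the labels slowly. N3 is the terminal nitrogen of the azide chain, N5 is the central one, and N9 is the nitrogen that carries the methyl group. On the other molecule, C7 carries a hydrogen and C8 carries the neopentyl group. Two new bonds form, N9-C7 and N3-C8, and they close a five-membered ring with the methyl group on N9 and the neopentyl group on C8.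

What can anyone say from this alone? Three questions wait: how high, how long, and what the transition state looks like. The forecaster reasoned that neither partner carries an activating group. The forecaster judged the methyl and alkyl groups to be weak donors. The barrier should then be of the unactivated kind. The forecaster reasoned that N3-C8 should be the shorter of the two forming bonds. It argued that this bond joins the most nucleophilic nitrogen to the more electrophilic carbon, but it mistook N3 for the nucleophilic end, which in an azide is the substituted nitrogen, here N9. N9-C7 was expected to stay slightly longer. The forecaster argued that a strongly exothermic step should not have a late transition state. It concluded that the transition state would be central.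

Now we open the calculation, and we take the geometry of the saddle point before any energy. The optimised structure has an N9-C7 distance of 2.17 Å at the transition state. The forecast of 2.30 Å for N9-C7 came out 0.13 Å too long, which counts as a hit. The other forming bond stands at an N3-C8 distance of 2.21 Å. The forecast of 2.18 Å for N3-C8 came out 0.03 Å too short, which counts as a hit. Side by side at the saddle point, N9-C7 at the transition state, 2.17 Å, is shorter than N3-C8, 2.21 Å. For comparison, the finished ring has an N9-C7 distance of 1.36 Å at the product end of the path and an N3-C8 distance of 1.37 Å.

Lengths are one ruler, and we want a second one. For that ruler, the bond orders are of Wiberg's kind, in the IAO basis and the charges are IAO charges, at B3LYP-D3(BJ)/def2-SVP. For the two new bonds, the bond order of N9-C7 at the transition state, 0.28, and that of N3-C8, 0.28, are about the same. Along the azide chain we find an N9-N5 bond order of 1.46 at the transition state and an N5-N3 bond order of 2.12. At the alkyne end stands a C7-C8 bond order of 2.53.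

How far have the new bonds travelled? N9-C7 has covered 23% of the way to its product bond order, and N3-C8 has covered 21% of the way to its product bond order. On average the two forming bonds stand at 22% of their change in bond order. Along the path N9-C7 and N3-C8 change together, and the path runs in one stage. On the look of the transition state: the blind forecast that the transition state would be central does not hold: this is an early transition state.

Now the energy, and for that we fix our terms: unless the sentence names something else, read every energy as enthalpy at ωB97M-V/def2-TZVP on geometries from B3LYP-D3(BJ)/def2-SVP in the gas phase and every barrier as measured from the complex of the two partners. We begin with the price of bending each partner into its saddle point shape. The electronic distortion energy of partner B at B3LYP-D3(BJ)/def2-SVP in the gas phase, 7.8 kcal/mol, is smaller than that of partner A, 18.5 kcal/mol. Against that stands an electronic interaction energy of -11.4 kcal/mol between the two distorted partners at the transition state at B3LYP-D3(BJ)/def2-SVP in the gas phase. The frontier orbitals belong on the board too: the gap from the HOMO of partner B to the LUMO of partner A at B3LYP-D3(BJ)/def2-SVP, 6.5 eV, is smaller than the gap from the HOMO of partner A to the LUMO of partner B at B3LYP-D3(BJ)/def2-SVP, 8.0 eV.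

That leaves the number we have been walking toward.

One set of structures, the saddle point and the minima on both sides as optimised at B3LYP-D3(BJ)/def2-SVP, gives a barrier in enthalpy above the complex of the two partners in the gas phase of 19.0 kcal/mol at B3LYP-D3(BJ)/def2-SVP, 18.0 kcal/mol at B3LYP-D3(BJ)/6-31G(d), 21.1 kcal/mol at B3LYP-D3(BJ)/def2-TZVP, 24.8 kcal/mol at ωB97X-D/def2-TZVP and 22.9 kcal/mol at ωB97M-V/def2-TZVP. The blind forecast of 26.5 kcal/mol for the barrier in enthalpy above the complex of the two partners at ωB97M-V/def2-TZVP//B3LYP-D3(BJ)/def2-SVP in the gas phase came out 3.6 kcal/mol too high.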